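Begin with the drawing: `O=[C:9]1[CH:2]=[CH:6][C@@:4]1(F)C(F)(F)F>>O=[C:9]=[CH:2]/[CH:6]=[C:4](/F)C(F)(F)F`. On the left stands a ring of four carbons. C9 carries the oxygen as a carbonyl group. C4, bonded to C9, carries a fluorine and a trifluoromethyl group. C2 and C6 carry one hydrogen each and share the ring's double bond.

What has to change? C9-C4 breaks, and the ring opens. C9-C2 rises to a double bond, C6-C4 rises to a double bond, and C2-C6 drops to a single bond. The open chain keeps the fluorine and the trifluoromethyl group on C4.

The step drawn here, read from left to right, is an electrocyclic ring opening of a cyclobutenone to a vinylketene.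

A sceptic asks next where the structures come from. The saddle point and the minima on both sides were optimised at B3LYP-D3(BJ)/def2-SVP, and every other level is a single point on those geometries. Three things remain open. How high is the barrier to this ring opening? How far does that number differ from level to level? What energy separates the two sides?

Barriers are counted from the reactant at its lowest located minimum; unless something else is named they are given in electronic energy, in the gas phase, at B3LYP-D3(BJ)/def2-SVP.

The size and direction of each shift come before any height. What does a change of basis set alone do? Set against B3LYP-D3(BJ)/def2-SVP, B3LYP-D3(BJ)/6-31G(d)//B3LYP-D3(BJ)/def2-SVP moves the barrier, counted from the reactant at its lowest located minimum, by 0.3 kcal/mol, which counts as about the same, both in electronic energy in the gas phase. And a new functional? Set against B3LYP-D3(BJ)/def2-SVP, M06-2X/6-311+G(d,p)//B3LYP-D3(BJ)/def2-SVP raises the barrier, counted from the reactant at its lowest located minimum, by 3.3 kcal/mol, both in electronic energy in the gas phase. What of the other basis set under that name? Set against B3LYP-D3(BJ)/def2-SVP, M06-2X/def2-TZVP//B3LYP-D3(BJ)/def2-SVP raises the barrier, counted from the reactant at its lowest located minimum, by 3.1 kcal/mol, both in electronic energy in the gas phase. A third functional has to be tested as well. Set against B3LYP-D3(BJ)/def2-SVP, ωB97X-D/6-311+G(d,p)//B3LYP-D3(BJ)/def2-SVP raises the barrier, counted from the reactant at its lowest located minimum, by 4.8 kcal/mol, both in electronic energy in the gas phase. And its second basis set? Set against B3LYP-D3(BJ)/def2-SVP, ωB97X-D/def2-TZVP//B3LYP-D3(BJ)/def2-SVP raises the barrier, counted from the reactant at its lowest located minimum, by 4.3 kcal/mol, both in electronic energy in the gas phase.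

A shift leaves the height itself unstated. Where does the saddle point stand at each level? The barrier in electronic energy above the reactant at its lowest located minimum in the gas phase, always with the saddle point and the minima on both sides as optimised at B3LYP-D3(BJ)/def2-SVP, comes to 22.6 kcal/mol at B3LYP-D3(BJ)/def2-SVP, 22.8 kcal/mol at B3LYP-D3(BJ)/6-31G(d), 25.9 kcal/mol at M06-2X/6-311+G(d,p), 25.7 kcal/mol at M06-2X/def2-TZVP, 27.4 kcal/mol at ωB97X-D/6-311+G(d,p) and 26.9 kcal/mol at ωB97X-D/def2-TZVP.

The last thing to establish is the energy of the open chain against the ring. The calculation finds a reaction energy of -6.8 kcal/mol in electronic energy between the separate, relaxed molecules of the two sides at B3LYP-D3(BJ)/def2-SVP in the gas phase. Next comes a reaction energy of -5.0 kcal/mol in electronic energy between the separate, relaxed molecules of the two sides at B3LYP-D3(BJ)/6-31G(d)//B3LYP-D3(BJ)/def2-SVP in the gas phase. The series continues with a reaction energy of -4.1 kcal/mol in electronic energy between the separate, relaxed molecules of the two sides at M06-2X/6-311+G(d,p)//B3LYP-D3(BJ)/def2-SVP in the gas phase. Then stands a reaction energy of -5.2 kcal/mol in electronic energy between the separate, relaxed molecules of the two sides at M06-2X/def2-TZVP//B3LYP-D3(BJ)/def2-SVP in the gas phase. After that comes a reaction energy of -2.1 kcal/mol in electronic energy between the separate, relaxed molecules of the two sides at ωB97X-D/6-311+G(d,p)//B3LYP-D3(BJ)/def2-SVP in the gas phase. The series closes with a reaction energy of -3.2 kcal/mol in electronic energy between the separate, relaxed molecules of the two sides at ωB97X-D/def2-TZVP//B3LYP-D3(BJ)/def2-SVP in the gas phase.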